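`O=C(C[N+:2]([B-:3](F)(F)[CH2:8][CH:5]=[CH2:9])=[CH2:6])C(F)(F)F`

Six atoms make up the ring in which the bonds change: C6, N2, B3, C8, C5 and C9. The step as drawn is `O=C(C[N+:2]([B-:3](F)(F)[CH2:8][CH:5]=[CH2:9])=[CH2:6])C(F)(F)F>>O=C(C[N:2]([B:3](F)F)[CH2:6][CH2:9][CH:5]=[CH2:8])C(F)(F)F`. On the left, B3 bears a formal negative charge, two fluorines and the allyl chain, which it holds through C8. N2 bears a formal positive charge, is bonded to B3 and is double-bonded to the methylene carbon C6; its third neighbour is a methylene group that leads to a carbonyl carbon with a trifluoromethyl group. In the allyl chain, C5 stands between C8 and the terminal carbon C9, and C5 and C9 share the double bond. On the right, the formal charges are gone: B3 keeps its two fluorines and N2, and C6 now carries a chain that runs through C9 and C5 to C8, with the double bond between C5 and C8.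

As drawn, from left to right, this step is a transfer of the allyl group from boron to the imine carbon within the adduct of an allylborane with an imine, over a ring of six, giving an aminoborane.

Read off the two sides, C9-C6 forms and C8-B3 breaks. C5-C8 rises to a double bond, C9-C5 drops to a single bond and N2-C6 drops to a single bond. B3-N2 is drawn single on both sides. C8 and C9 are the two ends of the allyl chain, so the chain leaves boron by one end and reaches C6 by the other. N2 lies between B3 and C6 and stays bonded to both.

For the energies ahead, the level is B3LYP-D3(BJ)/def2-SVP in the gas phase, the energies are given in electronic energy and a barrier is counted from the minimum at the reactant end of the path, unless something else is named. The transition state computed for this step is a boat. For the bonds, the bond orders are of Wiberg's kind, in the IAO basis and the charges are IAO charges.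

What do C9-C6 and C8-B3 measure on the path from the reactant end? 25% of the way along the stretch of the path in which the bonds change, the electronic energy at B3LYP-D3(BJ)/def2-SVP in the gas phase lies 4.9 kcal/mol above the minimum at the reactant end of the path; C9-C6 measures 2.45 Å (bond order 0.16), C8-B3 measures 1.71 Å (0.76).

Where does the transition state lie? The transition state comes at 45% of the stretch of the path in which the bonds change. Judged by how far the bond changes have come at the transition state, 39% on average (under 40% early, over 60% late), the transition state is early; the per cent of the stretch says where it lies on the way, which is another measure.

How high is that saddle point? The climb comes out as a barrier of 8.0 kcal/mol at B3LYP-D3(BJ)/def2-SVP in the gas phase, in electronic energy, above the minimum at the reactant end of the path. Beside it stands a barrier of 11.7 kcal/mol at ωB97M-V/def2-TZVP//B3LYP-D3(BJ)/def2-SVP in the gas phase, in electronic energy, above the minimum at the reactant end of the path. The path has a single stage.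

Look again at C9-C6 and C8-B3: what do they measure beyond the transition state? 76% of the way along the stretch of the path in which the bonds change, the electronic energy at B3LYP-D3(BJ)/def2-SVP in the gas phase lies 9.0 kcal/mol below the minimum at the reactant end of the path; C9-C6 measures 1.71 Å (bond order 0.87), C8-B3 measures 2.23 Å (0.17). At 76% of that stretch the path is not yet at its end: the energy there lies 20.5 kcal/mol above the minimum at the product end of the path. The calculation gives the step a -29.5 kcal/mol reaction energy at B3LYP-D3(BJ)/def2-SVP in the gas phase, in electronic energy, between the minima at the two ends of the path.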